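`CCC[C@@:6]1(CC)[CH2:1][C:2](=O)[O:3]1`

One group is swapped: the propyl group on C6 of `CCC[C@@]1(CC)CC(=O)O1` becomes a 3,5-difluorophenyl group in `CC[C@@]1(c2cc(F)cc(F)c2)CC(=O)O1`. Both molecules are four-membered lactones, and both carry an ethyl group beside the one that varies. The step, drawn here for the propyl member, is `CCC[C@@:6]1(CC)[CH2:1][C:2](=O)[O:3]1>>CCC[C:6](CC)=[CH2:1].O=[C:2]=[O:3]`. One molecule goes in and two come out, with nothing needed from outside. C1-C2 breaks and C6-O3 breaks. C2 departs with O3 and its carbonyl oxygen as carbon dioxide, while C1, a plain methylene in both molecules, stays with C6 in the new alkene.

The varied group therefore sits directly on a reacting atom: C6 is the carbon whose bond to O3 breaks, and it ends up double-bonded to C1. That raises some plain questions. What does the swap do to the barrier? How far has each ring bond gone at the top of the climb? What charge does C6 carry there? And where does the step end?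

Take the barrier. For the energies in this comparison, barriers are counted from the reactant at its lowest located minimum; unless something else is named they are given in electronic energy, in the gas phase, at ωB97M-V/def2-TZVP//B3LYP-D3(BJ)/def2-SVP. Across the pair, from the 3,5-difluorophenyl member to the propyl member the barrier in electronic energy above the reactant at its lowest located minimum at ωB97M-V/def2-TZVP//B3LYP-D3(BJ)/def2-SVP in the gas phase goes down by 2.8 kcal/mol, from 40.2 kcal/mol to 37.4 kcal/mol.

Now the two transition states, bond by bond. For this part, by bond order is meant the Wiberg bond order in the IAO basis, by charge the IAO charge, at B3LYP-D3(BJ)/def2-SVP. How far has C6-O3 gone, with the swapped group right on its carbon? And C1-C2, one bond away from that carbon on the other side of the ring? The two members are about the same in the share of its change in bond order that C1-C2 has made, the share of its change in bond order that C6-O3 has made, the charge on C1, the charge on O3 and the charge on C2, all at the transition state. Inside each structure, the two breaking bonds can be set against each other. At the transition state of the propyl member, C1-C2 is less advanced than C6-O3, and at the transition state of the 3,5-difluorophenyl member, C1-C2 is less advanced than C6-O3. Where on the path do the two structures stand? The transition state is central in both members.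

That brings us to the carbon that carries the swapped group. The charge on C6 at the transition state of the propyl member, 0.27 e, is more positive than that at the transition state of the 3,5-difluorophenyl member, 0.24 e.

Then the far end of the step, with the alkene and carbon dioxide apart. The reaction energy in electronic energy between the separate, relaxed molecules of the two sides at ωB97M-V/def2-TZVP//B3LYP-D3(BJ)/def2-SVP in the gas phase for the 3,5-difluorophenyl member, -6.5 kcal/mol, is lower than that for the propyl member, -4.3 kcal/mol.

One more look at the two barriers, this time straight from the geometry calculation. The barrier in electronic energy above the reactant at its lowest located minimum at B3LYP-D3(BJ)/def2-SVP in the gas phase for the 3,5-difluorophenyl member, 34.0 kcal/mol, is higher than that for the propyl member, 32.6 kcal/mol.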